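`CO[C:4](=[O:3])[CH2:5][NH2:8]`

Five atoms carry the bonds that form or break: O3, C4, C5, N8 and H8, which form a ring of five atoms at the saddle point. The reactant `CO[C:4](=[O:3])[CH2:5][NH2:8]` holds an ester carbon C4, its carbonyl oxygen O3, the methylene carbon C5 and the amine nitrogen N8 with its hydrogen H8. What has to happen to reach `C[O+]=[C-:4][OH:3]` and `[NH:8]=[CH2:5]`? O3-H8 forms. N8-H8 breaks. C4-C5 breaks, and one molecule becomes two fragments. C4-O3 drops to a single bond, and C5-N8 rises to a double bond, as does the bond from C4 to the methoxy oxygen in the product as drawn.

A sceptic asks what a barrier for such a step means before any value is named. From which minimum is it counted, in which kind of energy, and where were the structures found? Here is the convention: the level is B3LYP-D3(BJ)/def2-SVP in the gas phase and the energies are given in electronic energy, unless something else is named; a barrier is counted from the minimum at the reactant end of the path. The saddle point and the minima on both sides were optimised there; every other level is a single point on those structures.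

How much of the barrier rests on the dispersion term? On that point, at B3LYP-D3(BJ)/def2-SVP, in electronic energy, the D3(BJ) dispersion term moves the barrier, counted from the minimum at the reactant end of the path, by 0.1 kcal/mol, which counts as about the same.

What does a change of level do to the barrier? For one of the two remaining levels, in electronic energy in the gas phase, the change from B3LYP-D3(BJ)/def2-SVP to M06-2X/def2-TZVP//B3LYP-D3(BJ)/def2-SVP raises the barrier, counted from the minimum at the reactant end of the path, by 2.5 kcal/mol. For the other, in electronic energy in the gas phase, the change from B3LYP-D3(BJ)/def2-SVP to ωB97M-V/def2-TZVP//B3LYP-D3(BJ)/def2-SVP raises the barrier, counted from the minimum at the reactant end of the path, by 2.4 kcal/mol.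

How high, then, is the climb itself at each level? Over the four levels, the barrier in electronic energy above the minimum at the reactant end of the path in the gas phase, always with the saddle point and the minima on both sides as optimised at B3LYP-D3(BJ)/def2-SVP, comes to 67.3 kcal/mol at B3LYP-D3(BJ)/def2-SVP, 67.2 kcal/mol at B3LYP/def2-SVP, 69.8 kcal/mol at M06-2X/def2-TZVP and 69.7 kcal/mol at ωB97M-V/def2-TZVP.

The other end of the path remains to be asked about: where do the two fragments lie relative to the reactant? At the geometry's own level the calculation finds a reaction energy in electronic energy between the minima at the two ends of the path at B3LYP-D3(BJ)/def2-SVP in the gas phase that comes to 60.3 kcal/mol. With the dispersion term left out there is a reaction energy in electronic energy between the minima at the two ends of the path at B3LYP/def2-SVP//B3LYP-D3(BJ)/def2-SVP in the gas phase that comes to 59.3 kcal/mol. Next comes a reaction energy in electronic energy between the minima at the two ends of the path at M06-2X/def2-TZVP//B3LYP-D3(BJ)/def2-SVP in the gas phase that comes to 60.4 kcal/mol. The series closes with a reaction energy in electronic energy between the minima at the two ends of the path at ωB97M-V/def2-TZVP//B3LYP-D3(BJ)/def2-SVP in the gas phase that comes to 59.3 kcal/mol.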